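`COC(=O)c1ccc([CH2:9][CH2:1][O:7][CH:2]=[O:3])cc1>>COC(=O)c1ccc([CH:9]=[CH2:1])cc1.[O:7]=[CH:2][OH:3]`

`C1CC1[CH2:9][CH2:1][O:7][CH:2]=[O:3]>>[OH:3][CH:2]=[O:7].C1CC1[CH:9]=[CH2:1]`

The two reactions shown share their class: either one, taken from left to right as drawn, is an ester pyrolysis (syn elimination of an acid from a carboxylic or carbonic ester).

The single change between the two structures is the group on C9: the 4-(methoxycarbonyl)phenyl member carries there a benzene ring with a methoxycarbonyl group para to C9, and the cyclopropyl member carries a three-membered carbon ring, joined to C9 through one of its ring carbons. The left-hand side of each reaction holds one molecule, a formate ester. In it, C2 bears the carbonyl oxygen O3 and the ester oxygen O7; O7 is bonded to the methylene carbon C1, and C1 to the methylene carbon C9, which holds H9. The right-hand side of each reaction holds two molecules: formic acid, with O7 as its carbonyl oxygen and the former H9 on O3, and an alkene whose double bond joins C9 and C1. The same bonds change in both reactions. H9-O3 forms, H9-C9 breaks and C1-O7 breaks. C9-C1 rises to a double bond, O7-C2 rises to a double bond, and C2-O3 drops to a single bond. The changed group sits directly on C9, an atom whose bonds change, on both sides: on the left-hand side C9 is the methylene carbon bearing H9, and on the right-hand side it is the substituted alkene carbon, with C1 as the terminal methylene. The formic acid on the right-hand side holds no atom of the changed group.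

Reaction energies are ranked with their signs, the more negative being the lower, and not ranked at 1.0 kcal/mol or less apart; the four numbers rest on the structures optimised at B3LYP-D3(BJ)/def2-SVP; both reaction energies are defined alike: the difference between the separate, relaxed molecules of the two sides, with the left-hand side subtracted; only the level changes; the reaction energies stay electronic and in the gas phase.

For the reaction energy at B3LYP-D3(BJ)/def2-SVP the calculation returns 17.5 kcal/mol for the 4-(methoxycarbonyl)phenyl member and 19.4 kcal/mol for the cyclopropyl member, so that the 4-(methoxycarbonyl)phenyl member lies 1.9 kcal/mol lower.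

The 4-(methoxycarbonyl)phenyl member's reaction energy at B3LYP-D3(BJ)/def2-TZVP amounts to 12.7 kcal/mol, the cyclopropyl member's to 14.1 kcal/mol: a difference of 1.4 kcal/mol, and the 4-(methoxycarbonyl)phenyl member lies lower.

Subtracting the 4-(methoxycarbonyl)phenyl member's reaction energy from the cyclopropyl member's gives the energy of a formal exchange: the cyclopropyl member's reaction forwards, the 4-(methoxycarbonyl)phenyl member's backwards.

Between B3LYP-D3(BJ)/def2-SVP and B3LYP-D3(BJ)/def2-TZVP the shifts in reaction energy are -4.8 kcal/mol for the 4-(methoxycarbonyl)phenyl member, -5.3 kcal/mol for the cyclopropyl member; with its sign, the difference is +1.9 kcal/mol before and +1.4 kcal/mol after the change, 0.5 kcal/mol apart.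

For this class the count runs over 204 pairs, which draw on 220 reactions: the median sizes are 5.1 kcal/mol for the shift of a reaction energy and 0.5 kcal/mol for the change of a difference; in eight pairs out of ten the change stays at 0.9 kcal/mol or less; a lower member is named at B3LYP-D3(BJ)/def2-SVP in 128 pairs; at B3LYP-D3(BJ)/def2-TZVP that member stays lower in 114, gives way in none, and the call is too close in 14; this pair is one of the pairs counted for the class.

Given a further pair from this class, the difference at B3LYP-D3(BJ)/def2-SVP is kept as the estimate at B3LYP-D3(BJ)/def2-TZVP, with 0.9 kcal/mol either way covering eight cases out of ten; in 114 of the 128 ranked pairs the lower member stays the same; for a single reaction energy the median shift is 5.1 kcal/mol: at least twice a difference's 0.5 kcal/mol; whether either level is right in itself, these counts do not say.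

The rule, applied to this pair, misses by 0.5 kcal/mol, within the 0.9 kcal/mol allowed; the 4-(methoxycarbonyl)phenyl member stays the lower member, at B3LYP-D3(BJ)/def2-SVP and at B3LYP-D3(BJ)/def2-TZVP.

How often such an estimate holds was counted on some computed cases of the class; for further cases it may hold less often.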